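Begin with what the forecaster could see: the structures, the bonds that change, the level and the medium. What could it not see? Any number of the calculation. You get the same view, so here is the reaction as drawn: `c1c(c(F)cc(-c2[nH]c3c(c(N4CC[N:1](CC5CC5)CCC4)ncc3)n2)c1)F.C[CH2:5][Br:2]>>C[CH2:5][N@@+:1]1(CC2CC2)CCCN(c2nccc3[nH]c(-c4ccc(F)c(F)c4)nc23)CC1.[Br-:2]`

The step is an SN2 attack on an alkyl halide by a tertiary amine.

Read the drawing with me. In the substrate a seven-membered ring holds two nitrogens. One of them, N1, carries the cyclopropylmethyl group. The other is bonded to the fused ring system that bears the difluorophenyl group. In the bromoethane, C5 carries Br2 and a methyl group. On the right of the arrow N1-C5 forms, C5-Br2 breaks, N1 bears a positive charge and bromide stands alone.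

What would you say from that alone? The forecaster reasoned that neutral partners becoming an ion pair should give a late transition state. It argued that the branching near N1 and the methyl group on C5 would hinder the approach and add to the cost. The forecaster thought the large substrate could stabilize the charge-separated transition state. It also reasoned that attractive contacts between the partners would lower the apparent barrier. The forecaster weighed these arguments and guessed one figure for the barrier. For the lengths, it expected a strongly stretched C5-Br2. It expected a fairly short N1-C5, and it reasoned that the hindered approach would keep that bond slightly longer than with an unhindered amine.

Now you can open the calculation.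

Behind both geometries and energies stands a neural network potential named OrbMol v2. From here on, barriers start from the separated molecules, in gas-phase electronic energy, except where stated.

How high is the step? The computation shows a barrier of 20.7 kcal/mol. The blind forecast of 18.0 kcal/mol for the barrier lies 2.7 kcal/mol under the calculated value. The path was followed from a single initial conformer.

Next come the bonds, and for these GFN2-xTB provided both the charges and the Wiberg bond orders. What do you find at the transition state? The two changing bonds carry a bond order of 0.53 for C5-Br2 at the transition state and a bond order of 0.32 for N1-C5. The three reacting atoms make an angle N1-C5-Br2 of 160° in the transition structure.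

And the distances? Take the breaking bond, which shows C5-Br2 measuring 1.96 Å in the path's first minimum and C5-Br2 at 2.54 Å in the transition structure. The guess of 2.55 Å for C5-Br2 is 0.01 Å longer than the calculated value.

Now the forming bond, with an N1-C5 distance of 1.53 Å at the product end and N1-C5 at 2.07 Å in the transition structure. The forecast of 2.05 Å for N1-C5 is 0.02 Å shorter than the calculated value. The potential was built to copy ωB97M-V/def2-TZVPD.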